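`CC(C)[C:4]#[N+:6][O-:7].O=C[C:5](Cl)=[CH2:2]`

Start with the bonds. C4-C2 forms. O7-C5 forms. Those are the two new bonds, and I hold on to them for the whole walk.

Now the molecules. One reactant is `CC(C)[C:4]#[N+:6][O-:7]`. C4 carries the isopropyl group and is drawn with a triple bond to N6. N6 has the formal positive charge, O7 the negative one. The other reactant is `O=C[C:5](Cl)=[CH2:2]`. C2 is the methylene end. C5 carries the chlorine and the aldehyde group. The product is `CC(C)[C:4]1=[N:6][O:7][C@:5](Cl)(C=O)[CH2:2]1`. I trace its ring: C4, N6, O7, C5, C2, and back to C4. That is a ring of five atoms as drawn.

The old bonds have to pay for the new ones. C4-N6 drops to a double bond. C2-C5 drops to a single bond. Good, the bookkeeping closes.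

At the transition state the reacting atoms form a ring of five atoms, with the aldehyde carbonyl s-cis to the reacting C2-C5 double bond.

What is open? Where on the path does the transition state lie? How high is it? Do the two new bonds change together, or one after the other? I leave all three unanswered and walk the path.

Conventions come next, then numbers. For the energies, the level is B3LYP-D3(BJ)/def2-SVP in the gas phase and the energies are given in electronic energy, unless something else is named; a barrier is counted from the complex of the two partners. For the bonds, by bond order is meant the Wiberg bond order in the IAO basis, by charge the IAO charge.

I begin at the reactant end. What I want to see there is how far C2 stands from C4, how far C5 stands from O7, and what the energy is. The calculation finds that at 3% of the stretch of the path in which the bonds change the electronic energy at B3LYP-D3(BJ)/def2-SVP in the gas phase is 7.1 kcal/mol above the complex of the two partners, with C4-C2 at 2.50 Å (bond order 0.08), O7-C5 at 2.71 Å (0.04).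

Next I go to the top. The same two contacts are the thing to watch, each length beside its bond order. Which atom pair stands closer there? In the computed path, at 28% of that stretch the energy is 11.8 kcal/mol, with C4-C2 at 2.11 Å (bond order 0.35), O7-C5 at 2.48 Å (0.15).

Where does the transition state lie? As located on the path, the transition state comes at 28% of the stretch of the path in which the bonds change.

Now the height. The path's own top amounts to an 11.8 kcal/mol barrier in electronic energy above the complex of the two partners at B3LYP-D3(BJ)/def2-SVP in the gas phase. On the same geometry, the second level yields a 15.8 kcal/mol barrier in electronic energy above the complex of the two partners at ωB97M-V/def2-TZVP//B3LYP-D3(BJ)/def2-SVP in the gas phase.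

One question remains. Two bonds form in one ring. What is their order over the whole stretch? Followed from the reactant end to the product end, along the path O7-C5 lags behind C4-C2.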